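Notes to self on the step `C/[CH:3]=[CH:8]/[CH2:9][O:1]/[CH:6]=[CH:5]/C(F)(F)F>>C[C@H:3]([CH:8]=[CH2:9])[C@H:5](C(F)(F)F)[CH:6]=[O:1]`. Start with who sits where in `C/[CH:3]=[CH:8]/[CH2:9][O:1]/[CH:6]=[CH:5]/C(F)(F)F`. C3 carries a methyl group, C5 carries a trifluoromethyl group. O1 links the methylene C9 to C6. On paper the bookkeeping is short: C5-C3 forms and O1-C9 breaks. C6-O1 rises to a double bond and so does C9-C8. C5-C6 drops to a single bond, and C8-C3 drops to a single bond as well. The reacting atoms form a ring of six atoms at the transition state, in a chair shape. The aldehyde that comes out is `C=C[C@@H](C)[C@@H](C=O)C(F)(F)F`.

What would one say without any program? The forecaster reasoned that the methyl group would cost next to nothing and would raise the barrier only marginally. It thought that the trifluoromethyl group would pull electron density from the carbon that has to bond, so the group was expected to be neutral or slightly retarding. The forecaster concluded that the barrier should sit close to that of an unsubstituted parent ether, perhaps a touch above it. For the reaction energy the forecaster argued from bond bookkeeping: a carbon-oxygen single bond and a carbon-carbon pi bond would be traded for a carbon-carbon single bond and a carbonyl pi bond, and that trade was expected to be strongly favourable. It reasoned that moving the trifluoromethyl group off the alkene onto a saturated carbon would take away only a trace of stabilisation.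

Convention for everything below: the level is ωB97M-V/def2-TZVP//B3LYP-D3(BJ)/def2-SVP in the gas phase and the energies are given in electronic energy, unless something else is named; a barrier is counted from the reactant at its lowest located minimum. For this saddle point the calculation finds a barrier of 33.8 kcal/mol in electronic energy above the reactant at its lowest located minimum at ωB97M-V/def2-TZVP//B3LYP-D3(BJ)/def2-SVP in the gas phase. On the height: the blind forecast of 30.0 kcal/mol for the barrier in electronic energy above the reactant at its lowest located minimum at ωB97M-V/def2-TZVP//B3LYP-D3(BJ)/def2-SVP in the gas phase lies 3.8 kcal/mol under the calculated value.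

Now the starting point of the count. Following the path back from the saddle point ends in a minimum of its own, and from there one gets a barrier of 32.9 kcal/mol in electronic energy above the minimum at the reactant end of the path at ωB97M-V/def2-TZVP//B3LYP-D3(BJ)/def2-SVP in the gas phase.

Next the level, geometries untouched: with the saddle point and the minima on both sides kept as optimised at B3LYP-D3(BJ)/def2-SVP, the barrier in electronic energy above the reactant at its lowest located minimum in the gas phase comes to 27.3 kcal/mol at B3LYP-D3(BJ)/def2-SVP, 33.7 kcal/mol at M06-2X/6-311+G(d,p), 32.7 kcal/mol at ωB97X-D/6-311+G(d,p), 34.4 kcal/mol at ωB97X-D/def2-SVP and 33.8 kcal/mol at ωB97M-V/def2-TZVP. As shifts against the geometry's own level, for quick reference: going from B3LYP-D3(BJ)/def2-SVP to M06-2X/6-311+G(d,p)//B3LYP-D3(BJ)/def2-SVP, in electronic energy in the gas phase, raises the barrier, counted from the reactant at its lowest located minimum, by 6.4 kcal/mol. Likewise, going from B3LYP-D3(BJ)/def2-SVP to ωB97X-D/6-311+G(d,p)//B3LYP-D3(BJ)/def2-SVP, in electronic energy in the gas phase, raises the barrier, counted from the reactant at its lowest located minimum, by 5.4 kcal/mol. And going from B3LYP-D3(BJ)/def2-SVP to ωB97X-D/def2-SVP//B3LYP-D3(BJ)/def2-SVP, in electronic energy in the gas phase, raises the barrier, counted from the reactant at its lowest located minimum, by 7.0 kcal/mol.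

The other side of the step has a reaction energy in electronic energy between the separate, relaxed molecules of the two sides at ωB97M-V/def2-TZVP//B3LYP-D3(BJ)/def2-SVP in the gas phase that comes to -11.5 kcal/mol. The blind forecast of -19.0 kcal/mol for the reaction energy in electronic energy between the separate, relaxed molecules of the two sides at ωB97M-V/def2-TZVP//B3LYP-D3(BJ)/def2-SVP in the gas phase lies 7.5 kcal/mol under the calculated value.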